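A: Start from the drawing, `C[CH:3]([C:8](=O)O)[NH:9][NH2:6]`. C3 carries a methyl group, the carboxyl carbon C8 and the nitrogen N9. N9 is bonded on to the terminal nitrogen N6, and H6 is one of the hydrogens on N6.

B: And the products?

A: `[H]/[N:6]=[NH+:9]/[CH-:3]C` and `O=[CH:8]O`. C3-C8 breaks, N6-H6 breaks, and C8-H6 forms. H6, N6, N9, C3 and C8 make up a ring of five atoms at the transition state. As drawn, the nitrogen fragment has a formal negative charge on C3 and a formal positive charge on N9.

B: What would one anticipate from the drawing alone?

A: A forecaster who saw only the structures expected a costly step. The forecaster reasoned that a five-membered ring would align the migrating hydrogen poorly. It reasoned that the charge separation in the nitrogen fragment would have to be paid for as well, and it expected the barrier to lie above usual pericyclic values. The forecaster thought the transition state should look like the products and so be late.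

B: And the course of events?

A: The forecaster pictured two stages through a single transition state, since the carbon-carbon bond could lengthen while the hydrogen would still stay put. Within the hydrogen transfer it expected N6-H6 to weaken ahead of C8-H6, because the forecaster assumed that C8 would be reached only once it had pyramidalised.

B: Then walk the path. Conventions, please.

A: On the energies, what follows is electronic energy at B3LYP-D3(BJ)/def2-SVP in the gas phase wherever nothing else is named, with each barrier counted from the minimum at the reactant end of the path. On the bonds, by bond order is meant the Wiberg bond order in the IAO basis, by charge the IAO charge.

B: Take a point near the reactant end. Where do the carboxyl carbon and H6 stand there?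

A: 24% into the stretch of the path in which the bonds change, the electronic energy at B3LYP-D3(BJ)/def2-SVP in the gas phase stands at 34.4 kcal/mol above the minimum at the reactant end of the path; C8-H6 is 1.91 Å long (bond order 0.06), C3-C8 is 1.94 Å long (0.68), N6-H6 is 1.03 Å long (0.86).

B: Next I want the top. Where does it lie?

A: The transition state comes at 54% of the stretch of the path in which the bonds change. On its position: the blind forecast that the transition state would be late does not hold: judged by how far the bond changes have come, the transition state is central.

B: How are the two bonds to H6 doing at that place?

A: At the transition state, C8-H6 and N6-H6 are about equally far along.

B: And their midpoints along the path?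

A: N6-H6 is half changed at 53% of the stretch of the path in which the bonds change, and C8-H6 is half changed at 53% of that stretch. For the carbon-carbon bond, C3-C8 is half changed at 46% of that stretch.

B: What about the sequence of these two bonds to H6?

A: On the sequence: the blind forecast that N6-H6 would change before C8-H6 along the path stays open: the calculation does not settle it.

B: And the number of stages?

A: On the shape of the path: the forecast that the path would run in two stages does not hold: the path runs in one stage.

B: How high is the top?

A: The calculation gives a barrier of 55.4 kcal/mol in electronic energy above the minimum at the reactant end of the path at B3LYP-D3(BJ)/def2-SVP in the gas phase. A single-point energy on the same geometry gives a barrier of 62.7 kcal/mol in electronic energy above the minimum at the reactant end of the path at ωB97M-V/def2-TZVP//B3LYP-D3(BJ)/def2-SVP in the gas phase.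

B: And the estimate?

A: On the height: the blind forecast of 55.0 kcal/mol for the barrier in electronic energy above the minimum at the reactant end of the path at B3LYP-D3(BJ)/def2-SVP in the gas phase lies 0.4 kcal/mol under the calculated value and counts as a hit.

B: Finish at the product end. What is there to look at?

A: The formic acid carbon with its new hydrogen, and the distance between the two fragments. 99% into the stretch of the path in which the bonds change, the electronic energy at B3LYP-D3(BJ)/def2-SVP in the gas phase stands at 39.4 kcal/mol above the minimum at the reactant end of the path; C8-H6 is 1.11 Å long (bond order 0.83), C3-C8 is 2.52 Å long (0.07), N6-H6 is 1.88 Å long (0.08).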